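Start at the reactant end, where every bond is as drawn. The step is `C1COC([C:8](/[CH:2]=[CH:9]/COC[CH:6]=[CH2:7])=[CH2:3])O1>>C1COC([C:8]2=[CH:2][C@@H:9]3COC[C@@H:6]3[CH2:7][CH2:3]2)O1`. The step drawn here, read from left to right, is an intramolecular Diels-Alder reaction.

I take the left side apart, atom by atom. C8 carries three things: the ring with two oxygens, the methylene end C3 through a double bond, and C2. C2 is doubly bonded to C9. So C3, C8, C2 and C9 make one unbroken chain of four carbons with two double bonds in it. From C9 the tether runs through a methylene, an oxygen and another methylene to C6. C6 is doubly bonded to C7, a second methylene end. C6 and C9 each carry one hydrogen. All of this sits in a single molecule, so the two reacting parts are already linked.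

Now the right side, and what must change to reach it. C9-C6 forms. C3-C7 forms. Those are the two new bonds. C8-C3 drops to a single bond. C9-C2 drops to a single bond. C6-C7 drops to a single bond. C2-C8 rises to a double bond. The product holds a new six-membered carbon ring. Fused to it is a five-membered ring with the tether oxygen inside. The ring with two oxygens stays whole.

I fix the footing for the numbers. Energies are given in electronic energy at B3LYP-D3(BJ)/def2-SVP in the gas phase, unless something else is named, and a barrier is counted from the minimum at the reactant end of the path. The bond orders are of Wiberg's kind, in the IAO basis.

I watch the gap between C9 and C6, and the gap between C3 and C7. 3% into the stretch of the path in which the bonds change, the electronic energy at B3LYP-D3(BJ)/def2-SVP in the gas phase stands at 8.4 kcal/mol above the minimum at the reactant end of the path; C9-C6 is 2.67 Å long (bond order 0.05), C3-C7 is 2.70 Å long (0.07).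

Where does the transition state lie? The transition state comes at 43% of the stretch of the path in which the bonds change. How far have the bond changes come there? Judged by how far the bond changes have come, the transition state is early. How high is it? The step has a 17.1 kcal/mol barrier in electronic energy above the minimum at the reactant end of the path at B3LYP-D3(BJ)/def2-SVP in the gas phase. Beside that stands a 22.5 kcal/mol barrier in electronic energy above the minimum at the reactant end of the path at ωB97M-V/def2-TZVP//B3LYP-D3(BJ)/def2-SVP in the gas phase. The path has a single stage.

Back to C9-C6 and C3-C7. 98% into the stretch of the path in which the bonds change, the electronic energy at B3LYP-D3(BJ)/def2-SVP in the gas phase stands at 27.5 kcal/mol below the minimum at the reactant end of the path; C9-C6 is 1.72 Å long (bond order 0.90), C3-C7 is 1.61 Å long (0.97). The point at 98% of that stretch is not the path's end: its energy stands 14.8 kcal/mol above the minimum at the product end of the path. The whole step has a -42.3 kcal/mol reaction energy in electronic energy between the minima at the two ends of the path at B3LYP-D3(BJ)/def2-SVP in the gas phase.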